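Reactant end of the path: two partners, `C[C:7](C)=[O+:8][O-:6]` and `Fc1cccc(CC[SH:1])c1`, each with its bonds as drawn. The product side of the step is `C[C:7](C)([O:8][OH:6])[S:1]CCc1cccc(F)c1`.

The step drawn here, read from left to right, is an addition of the S-H bond of a single thiol molecule across a carbonyl oxide, computed in the gas phase.

Reading the left side first. C7 carries two methyl groups and a double bond to O8. O8 bears the formal plus charge and is joined to O6, the terminal oxygen with the formal minus charge. In the other partner, S1 holds H1 and a two-carbon chain, and the chain runs to a six-membered benzene ring with a fluorine meta to it.

Now the right side. C7 has four single bonds there: two to the methyl carbons, one to O8 and one to S1. O8 is still joined to O6, O6 now holds the former H1, and the drawing shows no formal charges. The ring, its fluorine and the chain look the same on both sides.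

A word on bond language for these notes: bond orders are Wiberg bond orders in the IAO basis. Comparing the two sides, C7-S1 forms, O6-H1 forms and S1-H1 breaks. C7-O8 drops to a single bond. So S1 gives up H1 and takes C7 as its new neighbour, while H1 ends on the terminal oxygen.

Conventions for the energies: unless something else is named, an energy here is an electronic energy at B3LYP-D3(BJ)/def2-SVP in the gas phase and a barrier is counted from the complex of the two partners.

Where on the path does the transition state lie? 21% of the stretch of the path in which the bonds change lies before the transition state.

How high is it? The climb comes out as a barrier that comes to 4.0 kcal/mol in electronic energy above the complex of the two partners at B3LYP-D3(BJ)/def2-SVP in the gas phase. Beside that stands a barrier that comes to 5.6 kcal/mol in electronic energy above the complex of the two partners at ωB97M-V/def2-TZVP//B3LYP-D3(BJ)/def2-SVP in the gas phase.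

How far have the three drawn bonds moved at that saddle point? At the transition state the three forming and breaking bonds stand, on average, at 26% of their change in bond order; under 40% counts as early and over 60% as late, so it is early; the per cent of the stretch measures something else, the place on the way.

Now look at H1, between S1 and O6, and at the C7-S1 distance. 25% into the stretch of the path in which the bonds change, the electronic energy at B3LYP-D3(BJ)/def2-SVP in the gas phase stands at 3.4 kcal/mol above the complex of the two partners; C7-S1 is 2.78 Å long (bond order 0.27), O6-H1 is 1.27 Å long (0.42), S1-H1 is 1.63 Å long (0.53).

Do O6-H1 and S1-H1 change together, or one after the other? Along the path O6-H1 and S1-H1 change together.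

And what does the path say about C7-S1? C7-S1 has made half of its change by 37% of the stretch of the path in which the bonds change.

Along the path the bonds change in one stage.

Next, C7-S1 once more, and the place of H1 between S1 and O6. 99% into the stretch of the path in which the bonds change, the electronic energy at B3LYP-D3(BJ)/def2-SVP in the gas phase stands at 21.6 kcal/mol below the complex of the two partners; C7-S1 is 2.04 Å long (bond order 0.85), O6-H1 is 0.99 Å long (0.79), S1-H1 is 2.27 Å long (0.09).

The path goes on beyond the point at 99% of that stretch: the energy there is still 4.2 kcal/mol above the minimum at the product end of the path.

The step comes out with a -25.8 kcal/mol reaction energy in electronic energy between the minima at the two ends of the path at B3LYP-D3(BJ)/def2-SVP in the gas phase.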